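`C/[N:4]=[CH:9]/[CH:8]=[CH:5]\[O:2][Si:1](C)(C)C(F)F`

Start with the bonds: what has to be made and what has to be broken between N4, O2 and Si1 in `C/[N:4]=[CH:9]/[CH:8]=[CH:5]\[O:2][Si:1](C)(C)C(F)F>>C[N:4](/[CH:9]=[CH:8]\[CH:5]=[O:2])[Si:1](C)(C)C(F)F`? As drawn, from left to right, this step is a 1,5-shift of a silyl group from oxygen to nitrogen. What does the reactant `C/[N:4]=[CH:9]/[CH:8]=[CH:5]\[O:2][Si:1](C)(C)C(F)F` look like? You have an open chain of five atoms, N4, C9, C8, C5 and O2, with double bonds at N4-C9 and C8-C5 and single bonds at C9-C8 and C5-O2. Each of C9, C8 and C5 carries one hydrogen. At one end of the chain, N4 bears a methyl group. At the other end, O2 bears the silyl group. And what sits on silicon? Si1 carries two methyl groups and a difluoromethyl group. Now the changes: N4-Si1 forms and O2-Si1 breaks. Along the chain, N4-C9 drops to a single bond, C9-C8 rises to a double bond, C8-C5 drops to a single bond, and C5-O2 rises to a double bond. In the product `C[N:4](/[CH:9]=[CH:8]\[CH:5]=[O:2])[Si:1](C)(C)C(F)F`, N4 bears the silyl group, and O2 is the carbonyl oxygen of an aldehyde end at C5. Barriers from the reactant at its lowest located minimum, in electronic energy, in the gas phase, on geometries optimised at B3LYP-D3(BJ)/def2-SVP. 6.4 kcal/mol at B3LYP/def2-SVP, 5.7 kcal/mol at B3LYP-D3(BJ)/def2-SVP: this step's barrier moves by -0.7 kcal/mol between the two. In its class the 38 steps computed alike have a median move of -1.7 kcal/mol; between -4.1 kcal/mol and -1.0 kcal/mol fall eight of ten moves: this step lies over the upper end of that span. A median move of -1.7 kcal/mol is less than the scatter around it: the allowance counts for more than the median; for a next step computed alike, put the B3LYP-D3(BJ)/def2-SVP barrier at the B3LYP/def2-SVP barrier plus the class's median, allowance 2.4 kcal/mol: eight of ten or more of the steps counted came within the allowance. If nothing is added, this step's barrier at B3LYP/def2-SVP is 0.7 kcal/mol off the one at B3LYP-D3(BJ)/def2-SVP; counting the median in, the sum is 4.7 kcal/mol, the distance 1.0 kcal/mol: within the allowance; on this step the median added makes the miss larger, not smaller; the allowance is the greater distance from the median to an end of the span, so a step past the end nearer the median may still lie within it. This step does not belong to the 38 steps counted.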